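In `CCC=[C:7]=[O:3].CO[CH:6]=[C:9]=O>>CC/C=[C:7]1\[O:3][C:9](=O)[C@@H:6]1OC`, the bonds to be made are C6-C7 and C9-O3. The double bonds that have to become single are C6-C9 and C7-O3. As drawn, from left to right, this step is a [2+2] cycloaddition of two ketenes to a 4-alkylidene beta-lactone (the diketene type).

What are the two molecules? On the left stands `CCC=[C:7]=[O:3]`, a ketene whose terminal carbon bears an ethyl group and a hydrogen. Its central carbon is C7, doubly bonded to that terminal carbon on one side and to O3 on the other. The partner is `CO[CH:6]=[C:9]=O`, a second ketene. Its terminal carbon is C6, which bears a methoxy group and a hydrogen, and its central carbon is C9, doubly bonded to C6 on one side and to an unlabelled oxygen on the other.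

Which double bonds of the two ketenes take part? In the ethyl ketene it is the carbon-oxygen one, between C7 and O3, and its carbon-carbon double bond stands on both sides of the reaction. In the methoxy ketene it is the carbon-carbon one, between C6 and C9, and its carbon-oxygen double bond stands on both sides of the reaction.

What is new in the product, `CC/C=[C:7]1\[O:3][C:9](=O)[C@@H:6]1OC`? C6-C7 forms and C9-O3 forms, while C6-C9 drops to a single bond and C7-O3 drops to a single bond. The new ring has four members: C6, C7, O3 and C9. C7 now bears the exocyclic double bond to the ethyl-bearing carbon, C9 the exocyclic carbonyl oxygen, and C6 its methoxy group and hydrogen as a stereocentre. O3 is now the ring oxygen.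

On geometries from B3LYP-D3(BJ)/def2-SVP throughout: electronic energies in the gas phase, with barriers from the separated molecules. Between B3LYP-D3(BJ)/def2-SVP and B3LYP-D3(BJ)/def2-TZVP this step's barrier moves by +1.9 kcal/mol: from 12.1 kcal/mol to 14.0 kcal/mol. For that change the class's median is +2.5 kcal/mol over 266 steps computed alike; eight of ten lie between +1.2 kcal/mol and +3.4 kcal/mol; this step lies inside that span. The barrier at B3LYP-D3(BJ)/def2-SVP with the class's median added came within 1.3 kcal/mol of the barrier at B3LYP-D3(BJ)/def2-TZVP in eight of ten or more of these steps: allow for as much on a next step of the class. For this step the sum is 14.6 kcal/mol and the barrier at B3LYP-D3(BJ)/def2-TZVP 14.0 kcal/mol: 0.6 kcal/mol apart, within the allowance.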